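`CS[C@@H]1[C@H](C)[C@@H:5]2[CH:4]=[N:2][C@@:6]1(C)[N:3]=[N:8]2`

A: The forecaster thought of the azo bridge across C5 and C6 the moment it saw the structures. Here they are, as drawn: `CS[C@@H]1[C@H](C)[C@@H:5]2[CH:4]=[N:2][C@@:6]1(C)[N:3]=[N:8]2>>CS[C@@H]1[C@H](C)[CH:5]=[CH:4][N:2]=[C:6]1C.[N:8]#[N:3]`. As drawn, from left to right, this step is a retro-Diels-Alder loss of dinitrogen from the bicyclic adduct of an azine and an alkene.

B: Read me the connections before anything else.

A: C5 carries one hydrogen and is joined to C4, N8 and the ring carbon bearing a methyl group. C6 carries a methyl group and is joined to N2, N3 and the ring carbon bearing the methylthio group. C4 and N2 share a double bond, and N3 and N8 share another.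

B: And what must change between the two sides?

A: C6-N3 and N8-C5 break, and N3 and N8 leave as dinitrogen, with N3-N8 rising to a triple bond. In the ring, C6-N2 rises to a double bond, C5-C4 rises to a double bond, and C4-N2 drops to a single bond. What remains of the bicycle is a six-membered ring with one nitrogen in it.

B: How did the forecaster picture the two breaking bonds?

A: The forecaster reasoned that they need not break in step. It expected C6-N3 to be stretched further at the transition state, since C6 is fully substituted and sits next to N2. N8-C5 should stretch less, since C5 would gain conjugation only through the forming double bond to C4.

B: And the character of the saddle point?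

A: The forecaster judged that neither bond would be close to broken. It concluded that the transition state would be central.

B: What about the barrier?

A: It expected the conjugation gained in the ring and the push from the imine to keep the barrier in check.

B: Then to the calculation. What length does C6-N3 have?

A: The optimised structures have C6-N3 at 1.53 Å at the reactant end of the path and C6-N3 at 1.82 Å at the transition state. The forecast of 2.15 Å for C6-N3 came out 0.33 Å too long.

B: Now the bond at C5.

A: Here the structures show N8-C5 at 1.51 Å at the reactant end of the path and N8-C5 at 1.81 Å at the transition state. The forecast of 1.95 Å for N8-C5 came out 0.14 Å too long, which counts as a hit.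

B: Put the two side by side at the saddle point.

A: C6-N3 at the transition state, 1.82 Å, and N8-C5, 1.81 Å, are about the same.

B: How far have the bonds come by then?

A: Bond orders are Wiberg bond orders in the IAO basis and charges are IAO charges, at B3LYP-D3(BJ)/def2-SVP. The saddle point carries a C6-N3 bond order of 0.56 at the transition state and an N8-C5 bond order of 0.59. The departing nitrogen pair has an N3-N8 bond order of 2.32. Inside the ring stand a C6-N2 bond order of 1.24, a C5-C4 bond order of 1.24 and a C4-N2 bond order of 1.58.

B: Can you turn the breaking bonds into progress?

A: C6-N3 has made 38% of its change in bond order, and N8-C5 has made 37% of its change in bond order. Across the pair, the two breaking bonds have made 37% of their change in bond order on average. The blind forecast that the transition state would be central does not hold: the transition state is early.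

B: How many stages does the path have?

A: Along the path the bonds change in one stage, and along the path C6-N3 and N8-C5 change together.

B: That leaves the energies. What does the whole step release?

A: What follows is electronic energy at ωB97M-V/def2-TZVP on geometries from B3LYP-D3(BJ)/def2-SVP in the gas phase wherever nothing else is named, with each barrier counted from the minimum at the reactant end of the path. For the whole step the calculation places a reaction energy of -40.0 kcal/mol in electronic energy between the minima at the two ends of the path at ωB97M-V/def2-TZVP//B3LYP-D3(BJ)/def2-SVP in the gas phase.

B: And the climb to the saddle point?

A: The path has a barrier in electronic energy above the minimum at the reactant end of the path at ωB97M-V/def2-TZVP//B3LYP-D3(BJ)/def2-SVP in the gas phase that comes to 9.7 kcal/mol. The blind forecast of 28.0 kcal/mol for the barrier in electronic energy above the minimum at the reactant end of the path at ωB97M-V/def2-TZVP//B3LYP-D3(BJ)/def2-SVP in the gas phase came out 18.3 kcal/mol too high.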